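Start with the frontier orbitals, which need names for the two molecules: partner A is `C/[CH:9]=[N+:1]1\CCC(=O)[N-:4]1`, which bears N1, N4 and C9, and partner B is `C/[CH:7]=[N:6]/C`, which bears N6 and C7. Partner A has the HOMO of partner A at -5.8 eV at B3LYP-D3(BJ)/def2-SVP and the LUMO of partner A at -1.4 eV at B3LYP-D3(BJ)/def2-SVP. Partner B has the HOMO of partner B at -6.7 eV at B3LYP-D3(BJ)/def2-SVP and the LUMO of partner B at 0.1 eV at B3LYP-D3(BJ)/def2-SVP. Which HOMO and LUMO pairing has the narrower gap? Here, the gap from the HOMO of partner A to the LUMO of partner B at B3LYP-D3(BJ)/def2-SVP, 5.9 eV, is larger than the gap from the HOMO of partner B to the LUMO of partner A at B3LYP-D3(BJ)/def2-SVP, 5.3 eV.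

Now the step as drawn: `C/[CH:9]=[N+:1]1\CCC(=O)[N-:4]1.C/[CH:7]=[N:6]/C>>C[C@H:9]1[N:1]2CCC(=O)[N:4]2[C@H:7](C)[N:6]1C`.

The step drawn here, read from left to right, is a 1,3-dipolar cycloaddition of an azomethine imine to an imine.

Reading the structures: partner A is a five-membered ring with a carbonyl group. N1 carries the formal positive charge and N4 the formal negative one, and the carbonyl carbon is bonded to N4. C9 sits outside the ring, double-bonded to N1, and bears a methyl group. In partner B, C7 and N6 are joined by a double bond, and each bears a methyl group. Bonds C9-N6 and N4-C7 form. C9-N1 drops to a single bond, and N6-C7 drops to a single bond. The drawn product holds two fused five-membered rings. Open questions: does an intermediate lie on the way, how long are the new bonds at the saddle point, which partner gives electrons, and how high is the barrier?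

Conventions for the next part: the bond orders are of Wiberg's kind, in the IAO basis and the charges are IAO charges, at B3LYP-D3(BJ)/def2-SVP. This is the exo transition state. The optimised structure has C9-N6 at 1.96 Å and N4-C7 at 2.17 Å at the transition state. For comparison, the product has C9-N6 at 1.47 Å at the product end of the path and N4-C7 at 1.47 Å.

Back at the transition state, the new bonds have a C9-N6 bond order of 0.45 at the transition state and an N4-C7 bond order of 0.31. The bonds drawn double in the partners come in at a C9-N1 bond order of 1.33 and an N6-C7 bond order of 1.51. How far has each new bond come? C9-N6 stands at 44% of its change in bond order, and N4-C7 stands at 32% of its change in bond order. Where does that place the saddle point? This is an early transition state, and the path has a single stage.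

Who gives electrons? Partner B has given up 0.03 e of charge at the transition state, and partner A has taken up 0.03 e of charge at the transition state.

Now the energies. The level is ωB97M-V/def2-TZVP//B3LYP-D3(BJ)/def2-SVP in the gas phase, the energies are given in enthalpy and a barrier is counted from the complex of the two partners, unless something else is named. The calculation gives a 13.4 kcal/mol barrier in enthalpy above the complex of the two partners at ωB97M-V/def2-TZVP//B3LYP-D3(BJ)/def2-SVP in the gas phase. Where does the step end? Its end point comes with a -21.4 kcal/mol reaction energy in enthalpy between the minima at the two ends of the path at ωB97M-V/def2-TZVP//B3LYP-D3(BJ)/def2-SVP in the gas phase.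

What does it cost to bend each partner into shape? Here, the electronic distortion energy of partner A at B3LYP-D3(BJ)/def2-SVP in the gas phase, 15.9 kcal/mol, is larger than that of partner B, 7.5 kcal/mol. The full balance for the saddle point: the 15.9 kcal/mol of electronic energy to distort partner A, the 7.5 kcal/mol of electronic energy to distort partner B and the electronic interaction energy of -21.4 kcal/mol between them add up to the barrier of 2.0 kcal/mol in electronic energy above the separated molecules at B3LYP-D3(BJ)/def2-SVP in the gas phase.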